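When a computed barrier reaches my desk, I start with the drawing and only then ask which barrier I am being handed. Here is the step: `COc1ccc([C:3]#[N+:5][N-:8]C)cc1.C[C:4]#[CH:2]>>COc1ccc(-[c:3]2[n:5][n:8](C)[cH:2][c:4]2C)cc1`. C3 carries a benzene ring with a methoxy group para to the point of attachment. N8 carries a methyl group and the formal minus charge. N5 stands between them, bonded to C3 and N8, with the formal plus charge and no substituent of its own. On the alkyne, C4 carries a methyl group and C2 carries a hydrogen.

As drawn, from left to right, this step is a 1,3-dipolar cycloaddition of a nitrile imine to an alkyne.

Two bonds form, C3-C4 and N8-C2. C4 brings its methyl group to the carbon next to C3, and C2 keeps its hydrogen and ends up bonded to N8, which keeps its methyl group. The product holds a five-membered ring with two adjacent nitrogens.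

How high is the climb to the saddle point of this step? And when someone quotes that height, which number do they mean? Does it stay put when the kind of energy changes, and when the method changes?

A starting convention comes first: barriers are counted from the complex of the two partners; unless something else is named they are given in electronic energy, in the gas phase, at ωB97M-V/def2-TZVP//B3LYP-D3(BJ)/def2-SVP. The calculation has a barrier in electronic energy above the complex of the two partners at ωB97M-V/def2-TZVP//B3LYP-D3(BJ)/def2-SVP in the gas phase that comes to 13.7 kcal/mol.

Now walk through the kinds of energy, one at a time. With zero-point energy counted, the step shows a barrier in electronic energy with zero-point energy above the complex of the two partners at ωB97M-V/def2-TZVP//B3LYP-D3(BJ)/def2-SVP in the gas phase that comes to 13.9 kcal/mol.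

The enthalpy of activation is the heat content of the saddle point minus that of the starting complex, with vibrational and thermal energy counted in. For this step the figure is a barrier in enthalpy above the complex of the two partners at ωB97M-V/def2-TZVP//B3LYP-D3(BJ)/def2-SVP in the gas phase that comes to 12.8 kcal/mol.

Free energy comes next, and the step has a barrier in free energy (harmonic, 1 atm) above the complex of the two partners at ωB97M-V/def2-TZVP//B3LYP-D3(BJ)/def2-SVP in the gas phase that comes to 17.0 kcal/mol. Treating the low modes differently gives a barrier in free energy (low modes after Grimme, 1 atm) above the complex of the two partners at ωB97M-V/def2-TZVP//B3LYP-D3(BJ)/def2-SVP in the gas phase that comes to 15.6 kcal/mol.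

What about the standard state? The harmonic treatment gives a barrier in free energy (harmonic, 1 M) above the complex of the two partners at ωB97M-V/def2-TZVP//B3LYP-D3(BJ)/def2-SVP in the gas phase that comes to 17.0 kcal/mol. The low-mode treatment gives a barrier in free energy (low modes after Grimme, 1 M) above the complex of the two partners at ωB97M-V/def2-TZVP//B3LYP-D3(BJ)/def2-SVP in the gas phase that comes to 15.6 kcal/mol.

The remaining question is the method. In the calculation, keeping the structures of the saddle point and of the minima on both sides as B3LYP-D3(BJ)/def2-SVP gave them, the barrier in electronic energy above the complex of the two partners in the gas phase is 12.3 kcal/mol at B3LYP-D3(BJ)/def2-SVP, 14.1 kcal/mol at M06-2X/6-311+G(d,p), 14.5 kcal/mol at ωB97X-D/6-311+G(d,p) and 13.7 kcal/mol at ωB97M-V/def2-TZVP. Taking one method by itself, in electronic energy in the gas phase, the change from B3LYP-D3(BJ)/def2-SVP to M06-2X/6-311+G(d,p)//B3LYP-D3(BJ)/def2-SVP raises the barrier, counted from the complex of the two partners, by 1.8 kcal/mol. Likewise, in electronic energy in the gas phase, the change from B3LYP-D3(BJ)/def2-SVP to ωB97X-D/6-311+G(d,p)//B3LYP-D3(BJ)/def2-SVP raises the barrier, counted from the complex of the two partners, by 2.2 kcal/mol.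

That leaves where the step leads, which is the ring product. The path has a reaction energy in electronic energy between the minima at the two ends of the path at B3LYP-D3(BJ)/def2-SVP in the gas phase that comes to -101.6 kcal/mol. The step shows a reaction energy in electronic energy between the minima at the two ends of the path at ωB97M-V/def2-TZVP//B3LYP-D3(BJ)/def2-SVP in the gas phase that comes to -105.3 kcal/mol.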